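Two bonds have to be made in `O=c1o[cH:2][cH:5][cH:9][c:6]1C(F)(F)F.FC(F)(F)[C:8]#[CH:4]>>O=C1O[C@@H:2]2[CH:5]=[CH:9][C@@:6]1(C(F)(F)F)[C:8](C(F)(F)F)=[CH:4]2`, C6-C8 and C2-C4, and no bond has to break. The ring of `O=c1o[cH:2][cH:5][cH:9][c:6]1C(F)(F)F` has six atoms. Its carbons C6 and C2 take up the ends of `[CH:4]#[C:8]C(F)(F)F`, C8 and C4. C6 and C8 each carry a trifluoromethyl group, while C2 is bonded to the ring oxygen and C4 carries a hydrogen. In the product, C9-C5 rises to a double bond. C6-C9 drops to a single bond, and so does C5-C2. C8-C4, a triple bond in the alkyne, ends as a double bond.

The step drawn here, read from left to right, is a Diels-Alder reaction of a 2-pyrone with an alkyne.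

How high is the saddle point above the two molecules? An answer needs a convention: barriers are counted from the separated molecules; unless something else is named they are given in electronic energy, in the gas phase, at ωB97M-V/def2-TZVP//B3LYP-D3(BJ)/def2-SVP. On that count, the climb comes out as a 24.4 kcal/mol barrier in electronic energy above the separated molecules at ωB97M-V/def2-TZVP//B3LYP-D3(BJ)/def2-SVP in the gas phase.

Does that number stay put when the kind of energy is exchanged? With zero-point energy, the saddle point carries a 25.0 kcal/mol barrier in electronic energy with zero-point energy above the separated molecules at ωB97M-V/def2-TZVP//B3LYP-D3(BJ)/def2-SVP in the gas phase. In enthalpy, the calculation has a 24.6 kcal/mol barrier in enthalpy above the separated molecules at ωB97M-V/def2-TZVP//B3LYP-D3(BJ)/def2-SVP in the gas phase.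

What of the free energy? The free energy of activation is the difference in Gibbs energy between the saddle point and the separated reactants at a given temperature and standard state. In free energy, with the harmonic treatment, the saddle point carries a 38.2 kcal/mol barrier in free energy (harmonic, 1 atm) above the separated molecules at ωB97M-V/def2-TZVP//B3LYP-D3(BJ)/def2-SVP in the gas phase.

How much turns on the treatment of the low modes? Those modes, treated apart, bring a 38.7 kcal/mol barrier in free energy (low modes after Grimme, 1 atm) above the separated molecules at ωB97M-V/def2-TZVP//B3LYP-D3(BJ)/def2-SVP in the gas phase.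

And the standard state? With the standard state exchanged, the harmonic treatment gives a 36.3 kcal/mol barrier in free energy (harmonic, 1 M) above the separated molecules at ωB97M-V/def2-TZVP//B3LYP-D3(BJ)/def2-SVP in the gas phase, and the low-mode treatment gives a 36.8 kcal/mol barrier in free energy (low modes after Grimme, 1 M) above the separated molecules at ωB97M-V/def2-TZVP//B3LYP-D3(BJ)/def2-SVP in the gas phase.

What does the method do to the number? The structures stay as they are, and only the energy evaluated on them is exchanged. Side by side, the barrier in electronic energy above the separated molecules in the gas phase, always with the saddle point and the minima on both sides as optimised at B3LYP-D3(BJ)/def2-SVP, comes to 19.2 kcal/mol at B3LYP-D3(BJ)/def2-SVP, 17.7 kcal/mol at B3LYP-D3(BJ)/6-31G(d), 22.5 kcal/mol at M06-2X/6-311+G(d,p), 17.2 kcal/mol at PBE0-D3(BJ)/def2-SVP and 24.4 kcal/mol at ωB97M-V/def2-TZVP.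

How does each method stand against the level of the geometry itself? Taken one at a time, set against B3LYP-D3(BJ)/def2-SVP, B3LYP-D3(BJ)/6-31G(d)//B3LYP-D3(BJ)/def2-SVP lowers the barrier, counted from the separated molecules, by 1.5 kcal/mol, both in electronic energy in the gas phase. Likewise, set against B3LYP-D3(BJ)/def2-SVP, PBE0-D3(BJ)/def2-SVP//B3LYP-D3(BJ)/def2-SVP lowers the barrier, counted from the separated molecules, by 2.0 kcal/mol, both in electronic energy in the gas phase. In the other direction, set against B3LYP-D3(BJ)/def2-SVP, M06-2X/6-311+G(d,p)//B3LYP-D3(BJ)/def2-SVP raises the barrier, counted from the separated molecules, by 3.3 kcal/mol, both in electronic energy in the gas phase.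

Where does the step lead? It leads to `O=C1O[C@@H]2C=C[C@@]1(C(F)(F)F)C(C(F)(F)F)=C2`. The step has a reaction energy in electronic energy between the minima at the two ends of the path at B3LYP-D3(BJ)/def2-SVP in the gas phase that comes to -34.8 kcal/mol. It also has a reaction energy in electronic energy between the minima at the two ends of the path at ωB97M-V/def2-TZVP//B3LYP-D3(BJ)/def2-SVP in the gas phase that comes to -38.0 kcal/mol.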